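`Br[C:4]([CH:5]=[CH2:7])=[CH2:8].FC(F)(F)[CH:3]=[O:2]>>FC(F)(F)[C@@H:3]1[CH2:8][C:4](Br)=[CH:5][CH2:7][O:2]1`

`Br[C:4]([CH:5]=[CH2:7])=[CH2:8].C[CH:3]=[O:2]>>C[C@H:3]1[CH2:8][C:4](Br)=[CH:5][CH2:7][O:2]1`

As drawn, from left to right, either reaction is a hetero-Diels-Alder reaction of a diene with a heterodienophile.

The trifluoromethyl member and the methyl member start from one and the same diene, a chain of four carbons, C8, C4, C5 and C7, with double bonds at C8-C4 and C5-C7 and a bromine atom on C4. The partner in each member is an aldehyde with the carbonyl group C3-O2, and C3 carries one hydrogen. Two bonds form, the same two in both members: C8-C3 joins one end of the diene to the carbonyl carbon, and C7-O2 joins the other end to the carbonyl oxygen. No pair of bonded atoms comes apart. C8-C4 drops to a single bond, C5-C7 drops to a single bond, C3-O2 drops to a single bond, and C4-C5 rises to a double bond. The one group that is changed sits on C3, an atom that gains a bond. The trifluoromethyl member has a trifluoromethyl group there, on trifluoroacetaldehyde; the methyl member has a methyl group there, on acetaldehyde. Each product is a dihydropyran, a ring of six atoms: O2, C3, C8, C4, C5 and C7. The bromine stays on C4, the ring double bond lies at C4-C5, and the varied group stands on C3, next to the ring oxygen O2.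

A gap is called only where it is larger than 1.0 kcal/mol; one set of geometries, from B3LYP-D3(BJ)/def2-SVP, serves both levels; the zero of both barriers is the separated molecules; electronic energy and the gas phase hold for every barrier here. The barriers at B3LYP/def2-SVP are 18.3 kcal/mol for the trifluoromethyl member and 27.3 kcal/mol for the methyl member: the trifluoromethyl member has the lower one, by 9.0 kcal/mol. The trifluoromethyl member comes to a barrier of 11.0 kcal/mol at B3LYP-D3(BJ)/def2-SVP, the methyl member to one of 20.0 kcal/mol: the two lie 9.0 kcal/mol apart, and the trifluoromethyl member has the lower barrier. Going from B3LYP/def2-SVP to B3LYP-D3(BJ)/def2-SVP, the barrier of the trifluoromethyl member moves by -7.3 kcal/mol, that of the methyl member by -7.3 kcal/mol; the gap, the methyl member's barrier less the trifluoromethyl member's, stays at +9.0 kcal/mol: no move, to the tenth. Among 509 counted pairs that 516 reactions of the class form, a gap moves by 0.3 kcal/mol in the median where a barrier moves by 7.2 kcal/mol (sizes alone), and by 0.8 kcal/mol or less in eight pairs of ten; among the 349 pairs with a called gap at B3LYP/def2-SVP the order is the same at B3LYP-D3(BJ)/def2-SVP for 322, the other way round for 2 and too close to call for 25; this pair is one of those counted. With a further pair of the class in view, carry the gap over from B3LYP/def2-SVP to B3LYP-D3(BJ)/def2-SVP unchanged and allow 0.8 kcal/mol, which covers eight cases of ten; a barrier by itself moves by 7.2 kcal/mol in the median, at least twice as far as a gap (0.3 kcal/mol); these numbers are on the change of level alone, not on how true either level is. This pair's own move of the gap, 0.0 kcal/mol, lies within the 0.8 kcal/mol of eight in ten; the pair's order holds: the trifluoromethyl member has the lower barrier at B3LYP/def2-SVP and at B3LYP-D3(BJ)/def2-SVP.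

How often such an estimate holds was counted on some computed cases of the class; for further cases it may hold less often.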